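Student: How high is the barrier for `C[C@@H:5]1[CH2:8][C:9](Cl)=[N:3]1>>C/[CH:5]=[N:3]/[C:9](Cl)=[CH2:8]`, and what does the molecule look like at the top of it?

Tutor: The forecaster reasoned that this should be a thermal opening of a four-membered unsaturated nitrogen ring, with a conjugated open chain as its result. Let us read the drawing slowly before we go on. The ring holds four atoms: C5, C8, C9 and N3. C5 carries the methyl group, C9 carries the chlorine, and C9 and N3 share the double bond of the ring. C8 is the methylene carbon between C5 and C9. On the right-hand side the ring is gone. C8-C5 breaks. N3-C5 rises to a double bond, C8-C9 rises to a double bond, and C9-N3 drops to a single bond. The methyl group now stands on an imine carbon, and C8 has become a methylene end beside the chlorine-bearing carbon.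

The step drawn here, read from left to right, is a four-electron ring opening of a 1-azetine.

Now follow the forecast, which had only these structures to go on. The forecaster reasoned that losing the small ring and gaining a conjugated system should put the product well below the reactant. It reasoned that this pull should bring the transition state to a central position. The forecaster thought that the nitrogen should make the ring weaker and more polarised than an all-carbon ring. It argued that the imine developing at C5 should lower the barrier below that of the all-carbon case. The forecaster judged that the lone pairs of the chlorine might assist a little, and that its inductive pull should work slightly against charge building on C8. The forecaster concluded that the barrier should come out somewhat beneath that of a plain carbocyclic opening. It also expected C8-C5 to be stretched clearly past a normal single bond at the top of the climb.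

Now we can turn to the calculation, and we need its conventions. Barriers are counted from the reactant at its lowest located minimum; unless something else is named they are given in electronic energy with zero-point energy, in the gas phase, at B3LYP-D3(BJ)/def2-SVP.

Let us take the height of the climb from several methods, all on the same geometries. One estimate is a barrier in electronic energy with zero-point energy above the reactant at its lowest located minimum at B3LYP/6-31G(d)//B3LYP-D3(BJ)/def2-SVP in the gas phase that comes to 31.6 kcal/mol. A second is a barrier in electronic energy with zero-point energy above the reactant at its lowest located minimum at PBE0-D3(BJ)/def2-SVP//B3LYP-D3(BJ)/def2-SVP in the gas phase that comes to 33.9 kcal/mol. A third is a barrier in electronic energy with zero-point energy above the reactant at its lowest located minimum at ωB97M-V/def2-TZVP//B3LYP-D3(BJ)/def2-SVP in the gas phase that comes to 33.7 kcal/mol. The reference value of this discussion is a barrier in electronic energy with zero-point energy above the reactant at its lowest located minimum at B3LYP-D3(BJ)/def2-SVP in the gas phase that comes to 30.8 kcal/mol. The blind forecast of 27.0 kcal/mol for the barrier in electronic energy with zero-point energy above the reactant at its lowest located minimum at B3LYP-D3(BJ)/def2-SVP in the gas phase lies 3.8 kcal/mol under the calculated value.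

What does a continuum medium do to that climb? Going from the gas phase to the SMD (solvation model based on density) continuum model of acetonitrile at B3LYP-D3(BJ)/def2-SVP, in electronic energy, moves the barrier, counted from the reactant at its lowest located minimum, by 0.8 kcal/mol, which counts as about the same. Going from the gas phase to the SMD (solvation model based on density) continuum model of toluene at B3LYP-D3(BJ)/def2-SVP, in electronic energy, moves the barrier, counted from the reactant at its lowest located minimum, by 0.7 kcal/mol, which counts as about the same. For the balance of the whole step there is a -9.2 kcal/mol reaction energy in electronic energy with zero-point energy between the separate, relaxed molecules of the two sides at B3LYP-D3(BJ)/def2-SVP in the gas phase.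

Next comes the geometry at the top. The vibrational analysis has a single imaginary frequency of 612i cm-1. Along the motion of the breaking bond, the optimised structures take us from a C8-C5 distance of 1.56 Å at the reactant end of the path to a C8-C5 distance of 2.14 Å at the transition state. The forecast of 2.12 Å for C8-C5 is 0.02 Å shorter than the calculated value and counts as a hit.

Lengths tell us about one bond, and all four changing bonds deserve a look. Here by bond order is meant the Wiberg bond order in the IAO basis, by charge the IAO charge. The two bonds of the ring that weaken show a C8-C5 bond order of 0.55 at the transition state and a C9-N3 bond order of 1.54. The two that strengthen show a C8-C9 bond order of 1.33 and an N3-C5 bond order of 1.30. C8-C5 has made 47% of its change in bond order. Along the path the bonds change in one stage. Concerning the position along the path, the blind forecast that the transition state would be central holds: this is a central transition state.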